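In `CC(N)=[C:3]=[C:5]([NH2:4])[CH3:1]>>C/C(N)=[C:3](\[C-:5]=[NH2+:4])[CH3:1]`, C1-C3 forms. In the same step C1-C5 breaks. By its class are meant the steps of two public data sets, computed anew, that share its pattern of bonds formed, broken and changed in order between the same elements. The reactant, `CC(N)=[C:3]=[C:5]([CH3:1])[NH2:4]`, is an allene: three carbons in a row joined by two double bonds, with C3 as the central atom. C3 carries no substituent of its own and has just its two double bonds. C5, at one terminus, bears the methyl carbon C1 and the amino nitrogen N4, which holds two hydrogens. The other terminus has no label; it bears a methyl group and an amino group of its own, so the two ends of the allene carry the same pair of substituents as drawn. The group that changes its place is the methyl group on C5: C1 passes with its three hydrogens from C5 to the neighbouring C3. In the same step C5-N4 rises to a double bond and C5-C3 drops to a single bond. The double bond from C3 to the unlabelled terminus stands on both sides of the arrow. At the saddle point C1, C3 and C5 form a three-membered ring, and C5-N4 lies outside that ring. New in the product, `C/C(N)=[C:3](/[CH3:1])[C-:5]=[NH2+:4]`, are the methyl group on C3 and the double bond between C5 and N4; C5 now bears just C3 and N4 and is drawn with a formal negative charge, while N4 keeps its two hydrogens and is drawn with a formal positive charge. Geometries from B3LYP-D3(BJ)/def2-SVP; on them electronic energies in the gas phase, barriers from the minimum at the reactant end of the path. Between M06-2X/def2-TZVP and ωB97M-V/def2-TZVP this step's barrier moves by -0.1 kcal/mol: from 70.4 kcal/mol to 70.3 kcal/mol. For that change the class's median is -0.3 kcal/mol over 116 steps computed alike; eight of ten lie between -1.1 kcal/mol and +0.6 kcal/mol; this step lies inside that span. A small median move, -0.3 kcal/mol: what counts on a next step of this class computed alike is the allowance, 0.9 kcal/mol around the barrier at M06-2X/def2-TZVP with the median added: it held in eight of ten or more of these steps. On this step itself 70.4 kcal/mol with the median added gives 70.1 kcal/mol, 0.2 kcal/mol from the 70.3 kcal/mol at ωB97M-V/def2-TZVP: within that allowance; without the median added the miss is 0.1 kcal/mol; this step is one of the 116 steps counted.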